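`CC(=O)c1ccc(-c2ccc[c:8]([N:9]=[N+:4]=[N-:3])[n:6]2)cc1>>CC(=O)c1ccc(-c2ccc[c:8]3[n:9][n:4][n:3][n:6]23)cc1`

`c1cc(-c2ccoc2)[n:6][c:8]([N:9]=[N+:4]=[N-:3])c1>>c1cc(-c2ccoc2)[n:6]2[n:3][n:4][n:9][c:8]2c1`

Each of the two reactions drawn here, read from left to right, is an azide-tetrazole ring closure.

The single change between the two structures is one group: a 4-acetylphenyl group in the 4-acetylphenyl member, a 3-furyl group in the 3-furyl member. The first is a benzene ring with an acetyl group on the ring carbon opposite the link. The second is a furan ring, linked through a carbon that is not bonded to the ring oxygen. The remainder of the two reactants is drawn alike. Each is a pyridine that carries an azide group. The pyridine nitrogen is N6, and its neighbour C8 bears the azide group through N9; the azide chain continues to the central nitrogen N4 and ends at the terminal nitrogen N3. The changed group stands on the other ring carbon bonded to N6. The carbon that bears it is next to N6, an atom that gains a bond.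

In both reactions the new bond is N6-N3, between the ring nitrogen and the end of the azide chain. No bond breaks. C8-N9 gains double-bond character. Each product has two fused rings: the six-membered ring of the reactant and a new five-membered tetrazole ring of one carbon and four nitrogens, which share a carbon-nitrogen edge. The changed group stands on the six-membered ring of each product.

Both media are asked on one set of geometries, optimised in the gas phase; both members' barriers are counted from the reactant at its lowest located minimum; gaps of 1.0 kcal/mol or less are left uncalled; the kind of energy and the level stay the same throughout: electronic energy, at B3LYP-D3(BJ)/def2-SVP.

In the gas phase the barrier is 20.9 kcal/mol for the 4-acetylphenyl member and 19.6 kcal/mol for the 3-furyl member; the gap is 1.3 kcal/mol, and the lower barrier is the 3-furyl member's.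

In a conductor-like polarizable continuum model of acetonitrile the calculation gives 19.6 kcal/mol for the 4-acetylphenyl member and 18.7 kcal/mol for the 3-furyl member; the gap, 0.9 kcal/mol, is too close to call.

With the change of medium the 4-acetylphenyl member's barrier moves by -1.3 kcal/mol and the 3-furyl member's by -0.9 kcal/mol; with its sign, as the 3-furyl member's barrier less the 4-acetylphenyl member's, the gap reads -1.3 kcal/mol and then -0.9 kcal/mol: a move of 0.4 kcal/mol.

For the 424 pairs counted in this class, which 368 reactions make up, the sizes of the moves have these medians: 1.0 kcal/mol for a barrier, 0.3 kcal/mol for a gap; for eight of ten gaps the move is 0.5 kcal/mol or less; the order that is called in the gas phase, in 82 pairs, stands in the conductor-like model of acetonitrile in 59, is turned round in none and is too close to call in 23; this pair is among those counted.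

If a further pair of this class is in question, take the gap in the gas phase as the estimate of the gap in the conductor-like model of acetonitrile, usually to within 0.5 kcal/mol; a barrier by itself moves by 1.0 kcal/mol in the median, at least twice as far as a gap (0.3 kcal/mol); none of these numbers says how accurate the continuum model is.

Here the gap moves by 0.4 kcal/mol and so lies within the 0.5 kcal/mol that eight of ten keep; the 3-furyl member has the lower barrier in the gas phase; in the conductor-like model of acetonitrile the two are too close to call.

How often such an estimate holds was counted on some computed cases of the class; for further cases it may hold less often.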